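`C[C:1](=[O:4])[O:3][CH2:9][CH2:6]c1cccc(C#N)c1`

How far along its path does the saddle point of this step lie, and where does that put it among the steps of its class?

Begin with the ring in which the bonds change. At the saddle point the reacting atoms H6, O4, C1, O3, C9 and C6 form a ring of six atoms, and the reaction as drawn shows where each of them starts and ends: `C[C:1](=[O:4])[O:3][CH2:9][CH2:6]c1cccc(C#N)c1>>C[C:1]([OH:4])=[O:3].N#Cc1cccc([CH:6]=[CH2:9])c1`.

The step drawn here, read from left to right, is an ester pyrolysis (syn elimination of an acid from a carboxylic or carbonic ester).

Now walk round that ring, atom by atom. On the left stands one molecule, an acetate ester. Its carbonyl carbon C1 carries a methyl group and two oxygens: O4 is joined to it by a double bond and O3 by a single bond. O3 is bonded to C9, a methylene carbon, and C9 is bonded to C6, another methylene carbon. Beside its bonds to O3 and C6, C9 carries only its two hydrogens. C6 carries the hydrogen H6, a second hydrogen that stays in place, and a benzene ring. That benzene ring bears a cyano group meta to the carbon chain, and the cyano group contains none of the reacting atoms.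

On the right stand two molecules: acetic acid and a styrene that keeps the same meta cyano group. Go round the ring again to see how one side becomes the other. The new bond H6-O4 forms and the bond H6-C6 breaks, so the hydrogen H6 passes from carbon to oxygen. The bond C9-O3 breaks, so the ester oxygen parts from the chain. C6-C9 rises to a double bond: this is the vinyl group of the styrene, with C6 on the benzene ring and C9 as its methylene end. O3-C1 rises to a double bond and C1-O4 drops to a single bond. O3 is thus the carbonyl oxygen of the acid, and O4, now holding the former H6, is its hydroxyl oxygen. In all, one bond forms, two bonds break and three others change their order, all in this one step.

At B3LYP-D3(BJ)/def2-SVP in the gas phase: electronic energies, counted from the minimum at the reactant end of the path; a bond's progress is the share made of its change in Wiberg bond order between the path's two ends.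

43.5 kcal/mol up to the saddle point, +8.3 kcal/mol from end to end of the path.

The saddle point in numbers: H6-O4 1.22 Å (bond order 0.43), H6-C6 1.40 Å (bond order 0.39) and C9-O3 1.85 Å (bond order 0.48).

54%: so far, on the mean, the three forming and breaking bonds have come at the saddle point; over 68 steps of the class, computed alike, the median is 53%, and the middle eight tenths run from 50% to 55%: this step lies at the upper edge of that span, within a point of its end.

Halved at the median of their reaction energies, +9.2 kcal/mol, these steps show a median of 52% at the saddle points of the less uphill half and of 54% in the other half: 2 points apart, the less uphill half the less far along, but step by step the tie is weak (a correlation of +0.36 between reaction energy and progress; under +0.50): in this class the two halves do not part clearly; this step is of the less uphill half.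

Beside two other classes computed alike, from the most downhill on, each with its median reaction energy and the median of how far the bonds have come at its saddle points: a Diels-Alder reaction, 3,859 steps: -34.9 kcal/mol, 35%; a 1,3-dipolar cycloaddition of a nitrone to an alkene, 397 steps: -20.2 kcal/mol, 39%; this step's class, 68 steps: +9.2 kcal/mol, 53%.

On a next step of this step's class allow for 3 points to either side of the class's median: eight of ten or more of its steps lie within that.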